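I start with the ring of five reacting atoms at the saddle point of `CC(=O)/[CH:7]=[N+:1](/C)[O-:8].C1CC([CH:2]=[CH2:9])C1>>CC(=O)[C@@H:7]1[N:1](C)[O:8][CH2:9][C@H:2]1C1CCC1`. Going round it, I meet C7, N1, O8, C9 and C2. As drawn, from left to right, this step is a 1,3-dipolar cycloaddition of a nitrone to an alkene.

Now the structures, one at a time. On the left, C7 carries the carbonyl group and is double-bonded to N1. N1 carries a methyl group and the positive charge. O8 is bonded to N1 and carries the negative charge. The other molecule has C2 double-bonded to C9, and C2 bears the cyclobutyl ring.

Which bonds must change? C7-C2 forms. O8-C9 forms. That makes two new bonds. C7-N1 drops to a single bond. C2-C9 drops to a single bond. In the drawn product, N1, O8, C9, C2 and C7 stand in a five-membered ring. The methyl group is still on N1, the carbonyl group on C7, the cyclobutyl ring on C2.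

The saddle point is endo, and in it the carbonyl group on C7 is s-trans to the reacting C7-N1 double bond. The calculation locates it, and the minima on both sides, at B3LYP-D3(BJ)/def2-SVP. Every other level I use is a single point on those same structures.

So I have questions. How high is the barrier at the level of the structures? What reaction energy comes with it? What does each other level give, and how far does each stand from that reference? I take them one by one.

Energies are given in electronic energy at B3LYP-D3(BJ)/def2-SVP in the gas phase and a barrier is counted from the separated molecules, unless something else is named.

I begin at the reference. The calculation gives an 8.7 kcal/mol barrier at B3LYP-D3(BJ)/def2-SVP in the gas phase, in electronic energy, above the separated molecules. For the whole step I write down a -27.4 kcal/mol reaction energy at B3LYP-D3(BJ)/def2-SVP in the gas phase, in electronic energy, between the separate, relaxed molecules of the two sides.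

I turn to M06-2X/6-31G(d) on the same structures. The step shows a 9.5 kcal/mol barrier at M06-2X/6-31G(d)//B3LYP-D3(BJ)/def2-SVP in the gas phase, in electronic energy, above the separated molecules. Beside it stands a -38.1 kcal/mol reaction energy at M06-2X/6-31G(d)//B3LYP-D3(BJ)/def2-SVP in the gas phase, in electronic energy, between the separate, relaxed molecules of the two sides. How far from the reference? With B3LYP-D3(BJ)/def2-SVP as the reference, M06-2X/6-31G(d)//B3LYP-D3(BJ)/def2-SVP moves the barrier, counted from the separated molecules, by no more than 0.8 kcal/mol, in electronic energy in the gas phase: the two values count as about the same.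

Same functional, another basis set: M06-2X/def2-TZVP. I note a 14.1 kcal/mol barrier at M06-2X/def2-TZVP//B3LYP-D3(BJ)/def2-SVP in the gas phase, in electronic energy, above the separated molecules. With it goes a -31.1 kcal/mol reaction energy at M06-2X/def2-TZVP//B3LYP-D3(BJ)/def2-SVP in the gas phase, in electronic energy, between the separate, relaxed molecules of the two sides. And the shift? With B3LYP-D3(BJ)/def2-SVP as the reference, M06-2X/def2-TZVP//B3LYP-D3(BJ)/def2-SVP gives a barrier, counted from the separated molecules, that is 5.4 kcal/mol higher, in electronic energy in the gas phase.

Now another functional on that basis set: PBE0-D3(BJ)/def2-TZVP. Here I have an 11.6 kcal/mol barrier at PBE0-D3(BJ)/def2-TZVP//B3LYP-D3(BJ)/def2-SVP in the gas phase, in electronic energy, above the separated molecules. The step as a whole comes with a -29.8 kcal/mol reaction energy at PBE0-D3(BJ)/def2-TZVP//B3LYP-D3(BJ)/def2-SVP in the gas phase, in electronic energy, between the separate, relaxed molecules of the two sides. The distance from the reference? With B3LYP-D3(BJ)/def2-SVP as the reference, PBE0-D3(BJ)/def2-TZVP//B3LYP-D3(BJ)/def2-SVP gives a barrier, counted from the separated molecules, that is 2.9 kcal/mol higher, in electronic energy in the gas phase.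

My final level is ωB97M-V/def2-TZVP. The saddle point stands at a 13.1 kcal/mol barrier at ωB97M-V/def2-TZVP//B3LYP-D3(BJ)/def2-SVP in the gas phase, in electronic energy, above the separated molecules. For the whole step I get a -33.1 kcal/mol reaction energy at ωB97M-V/def2-TZVP//B3LYP-D3(BJ)/def2-SVP in the gas phase, in electronic energy, between the separate, relaxed molecules of the two sides. One shift is left to write down. With B3LYP-D3(BJ)/def2-SVP as the reference, ωB97M-V/def2-TZVP//B3LYP-D3(BJ)/def2-SVP gives a barrier, counted from the separated molecules, that is 4.4 kcal/mol higher, in electronic energy in the gas phase.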